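The methyl member: `C/[N+:10]([CH2-:2])=[CH:7]/C.N#CC[CH:8]=[CH2:3]>>C[N:10]1[CH2:2][C@@H:8](CC#N)[CH2:3][C@@H:7]1C`. The acetyl member: `C/[N+:10]([CH2-:2])=[CH:7]/[C:4](C)=[O:9].N#CC[CH:8]=[CH2:3]>>C[N:10]1[CH2:2][C@@H:8](CC#N)[CH2:3][C@@H:7]1[C:4](C)=[O:9]`. One class holds both reactions shown: taken from left to right as drawn, either one is a 1,3-dipolar cycloaddition of an azomethine ylide to an alkene.

Both reactions share one alkene on the left-hand side: its terminal carbon C3 is doubly bonded to C8, and C8 bears a cyanomethyl group. The second molecule on that side is, in each case, an azomethine ylide with a methylene end at C2 bound to N10, and N10 carries a methyl group and a double bond to C7. The ylide has a formal plus charge on N10 and a formal minus charge on C2. The right-hand side of each reaction is one neutral molecule built on a saturated ring of five atoms: N10, C2, C8, C3 and C7. Two bonds form, C7-C3 and C2-C8, and they close that ring. C7-N10 drops to a single bond, C3-C8 drops to a single bond, and no pair of bonded atoms comes apart. The one group that is changed sits on C7, an atom at which a new bond forms: the methyl member has a methyl group there, the acetyl member an acetyl group, attached through C4 and holding the carbonyl oxygen O9. On the right-hand side that group sits on the ring atom C7, next to N10 and C3.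

Two reaction energies within 1.0 kcal/mol of each other are too close to call; otherwise the more negative one is named as the lower; the level B3LYP-D3(BJ)/def2-SVP and electronic energy are common to the four reaction energies; the four numbers rest on the structures optimised in the gas phase; for both members the reaction energy is taken between the separate, relaxed molecules of the two sides, right-hand side less left-hand side. In the gas phase, -68.6 kcal/mol is computed as the reaction energy of the methyl member, -51.8 kcal/mol as that of the acetyl member; the difference comes to 16.8 kcal/mol, and the lower value belongs to the methyl member. The reaction energies in a conductor-like polarizable continuum model of toluene are -67.4 kcal/mol (the methyl member) and -49.5 kcal/mol (the acetyl member); the difference comes to 17.9 kcal/mol, and the lower value belongs to the methyl member. On paper, the acetyl member's reaction forwards and the methyl member's backwards add up to an exchange, whose energy is the acetyl member's reaction energy less the methyl member's. The step from the gas phase to the conductor-like model of toluene changes the reaction energy of the methyl member by +1.2 kcal/mol and that of the acetyl member by +2.3 kcal/mol: the difference goes from +16.8 kcal/mol to +17.9 kcal/mol, a change of 1.1 kcal/mol. In this class, where 381 pairs of 354 reactions are counted, one reaction energy shifts by 2.3 kcal/mol and a pair's difference by 0.3 kcal/mol (median sizes); in eight pairs out of ten the difference changes by 0.5 kcal/mol at most; a lower member can be named in the gas phase in 298 pairs: in the conductor-like model of toluene the same member is lower in 288, the other in none, and the call is too close in 10; that count includes this pair. Given a further pair from this class, the difference in the gas phase serves as the estimate in the conductor-like model of toluene, to within 0.5 kcal/mol eight times out of ten; the lower member stays the lower in 288 of 298 pairs that can be ranked; one reaction energy alone shifts by 2.3 kcal/mol in the median, at least double the 0.3 kcal/mol of a difference; agreement between the two settings is counted; the accuracy of the continuum model is a separate matter. This pair's own difference changes by 1.1 kcal/mol between the two settings, outside the rule's 0.5 kcal/mol; the ranking is the same both times: the methyl member lies lower in the gas phase and in the conductor-like model of toluene.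

How often such an estimate holds was counted on some computed cases of the class; for further cases it may hold less often.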